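What can be read off the drawing before any energy is asked for? In `C[C:6]([CH2:2][O:3][CH:5]=[CH2:7])=[CH2:8]` the oxygen O3 joins a vinyl group, C5 and C7, to an allyl group, C2, C6 and C8. The single substituent near the reacting atoms is a methyl group on C6, the middle carbon of the allyl part. To reach `C[C:6](=[CH2:2])[CH2:8][CH2:7][CH:5]=[O:3]`, C7-C8 forms and O3-C2 breaks. C5-O3 rises to a double bond, as does C2-C6. C7-C5 drops to a single bond, as does C6-C8. The six reacting atoms close a ring at the transition state, and its shape is a boat.

How high should such a ring lie? The forecaster reasoned that the methyl group sits at a node of the allyl delocalization, so that it should leave the barrier close to that of the unsubstituted ether. It expected the boat to lie above a chair, since the forecaster pictured eclipsing along the developing bond and repulsion across the ring. For the reaction energy the forecaster argued that a carbon-oxygen single bond and a carbon-carbon double bond would be traded for a carbon-carbon single bond and a carbonyl group, which should release energy strongly. It thought that the methyl group on the new alkene would add a small extra push, but this reasoning was mistaken, since the methyl group already sits on an equally substituted alkene in the reactant.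

A number needs its convention: barriers are counted from the reactant at its lowest located minimum; unless something else is named they are given in electronic energy, in the gas phase, at ωB97M-V/def2-TZVP//B3LYP-D3(BJ)/def2-SVP. The calculation gives a barrier of 37.4 kcal/mol in electronic energy above the reactant at its lowest located minimum at ωB97M-V/def2-TZVP//B3LYP-D3(BJ)/def2-SVP in the gas phase. On the height, the blind forecast of 34.0 kcal/mol for the barrier in electronic energy above the reactant at its lowest located minimum at ωB97M-V/def2-TZVP//B3LYP-D3(BJ)/def2-SVP in the gas phase came out 3.4 kcal/mol too low. For the two ends of the step, the blind forecast of -19.0 kcal/mol for the reaction energy in electronic energy between the separate, relaxed molecules of the two sides at ωB97M-V/def2-TZVP//B3LYP-D3(BJ)/def2-SVP in the gas phase came out 2.0 kcal/mol too low, which counts as a hit.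

What does the kind of energy do to this barrier? According to the calculation, going from electronic energy to electronic energy with zero-point energy lowers the barrier by 1.6 kcal/mol. Next, going from electronic energy to enthalpy lowers the barrier by 2.0 kcal/mol. With entropy included, going from electronic energy to free energy (harmonic, 1 atm) moves the barrier by 0.8 kcal/mol, which counts as about the same. With the low modes treated apart, the calculation gives a barrier of 36.3 kcal/mol in free energy (low modes after Grimme, 1 atm) above the reactant at its lowest located minimum at ωB97M-V/def2-TZVP//B3LYP-D3(BJ)/def2-SVP in the gas phase. The standard state of a free energy names the reference pressure or concentration at which every species is counted. With the other standard state the result is a barrier of 36.3 kcal/mol in free energy (low modes after Grimme, 1 M) above the reactant at its lowest located minimum at ωB97M-V/def2-TZVP//B3LYP-D3(BJ)/def2-SVP in the gas phase.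

And from where is the count taken? Starting from the other zero, the calculation gives a barrier of 37.1 kcal/mol in electronic energy above the minimum at the reactant end of the path at ωB97M-V/def2-TZVP//B3LYP-D3(BJ)/def2-SVP in the gas phase.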